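The cyano member: `N#C[C:4](C#N)=[CH:2][CH2:1][N:3]=[N+:5]=[N-:7]>>N#C[C:4](C#N)([CH:2]=[CH2:1])[N:7]=[N+:5]=[N-:3]`

The 2-pyridyl member: `c1ccc([C:4](c2ccccn2)=[CH:2][CH2:1][N:3]=[N+:5]=[N-:7])nc1>>c1ccc([C:4](c2ccccn2)([N:7]=[N+:5]=[N-:3])[CH:2]=[CH2:1])nc1`

Each of the two reactions drawn here, read from left to right, is a [3,3]-sigmatropic shift of an allylic azide (Winstein rearrangement).

The single change between the two structures lies on C4: the cyano member carries two cyano groups there, the 2-pyridyl member two 2-pyridyl groups. Each 2-pyridyl group is a six-membered ring with one ring nitrogen, joined through the carbon next to that nitrogen. The rest of the reactant is common to both members. C4 is doubly bonded to C2, which bears one hydrogen; C2 is joined to C1, a methylene carbon; and C1 carries the azide through N3. Along the azide, N3 is bonded to the central N5, which has the formal positive charge, and N5 is bonded to the terminal N7, which has the formal negative charge.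

In both reactions the N7-C4 bond forms and the N3-C1 bond breaks. In the same step C2-C4 drops to a single bond and C1-C2 rises to a double bond. The changed groups stand directly on C4, an atom that gains a bond to nitrogen, while C1, the atom that loses one, lies two bonds from C4. In each product the azide is attached through N7, and N3 is its terminal atom, now with the formal negative charge. The product of the cyano member has two cyano groups, the azide and a vinyl group made up of C2 and C1, all on C4. The product of the 2-pyridyl member has the same arrangement, with two 2-pyridyl groups on C4.

Every barrier below is an electronic energy at B3LYP-D3(BJ)/def2-SVP; either member's barrier starts from the reactant at its lowest located minimum; the energies in both media rest on the geometries optimised in the gas phase; no lower barrier is named where the two lie within 1.0 kcal/mol.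

The cyano member comes to a barrier of 32.3 kcal/mol in the gas phase, the 2-pyridyl member to one of 26.9 kcal/mol; the 2-pyridyl member's is the lower by 5.4 kcal/mol.

The barriers in a conductor-like polarizable continuum model of acetonitrile are 33.5 kcal/mol for the cyano member and 25.9 kcal/mol for the 2-pyridyl member, a gap of 7.6 kcal/mol with the 2-pyridyl member as the lower.

The cyano member's barrier moves by +1.2 kcal/mol from the gas phase to the conductor-like model of acetonitrile, the 2-pyridyl member's by -1.0 kcal/mol: the gap (the 2-pyridyl member's barrier less the cyano member's) goes from -5.4 kcal/mol to -7.6 kcal/mol and so moves by 2.2 kcal/mol.

Taking the counted pairs of the class together, 106 pairs of 82 reactions, the median size of a barrier's move is 1.6 kcal/mol, that of a gap's move 1.3 kcal/mol; 1.9 kcal/mol or less is the move of eight gaps in ten; of the 92 pairs whose gap is called in the gas phase, the order in the conductor-like model of acetonitrile is the same in 88, the reverse in none and too close to call in 4; the count takes in this pair too.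

If a further pair of this class is in question, the gap in the conductor-like model of acetonitrile is estimated as the gap in the gas phase, plus or minus 1.9 kcal/mol in eight cases of ten; a barrier by itself moves by 1.6 kcal/mol in the median, more than a gap (1.3 kcal/mol) but less than twice as far; these numbers leave aside how near the continuum model comes to the truth.

Worked on this pair: a move of 2.2 kcal/mol, beyond the allowance of 1.9 kcal/mol; the 2-pyridyl member has the lower barrier in the gas phase and in the conductor-like model of acetonitrile alike: the order holds.

How often such an estimate holds was counted on some computed cases of the class; for further cases it may hold less often.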